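Which groups sit on or next to the reacting atoms? The drawing of the reaction holds the answer: `CCOC(=O)c1ccc[c:9](-[c:1]2[n:4][o:3][c:5](=O)[o:8]2)c1>>CCOC(=O)c1ccc[c:9]([N:4]=[C:1]=[O:8])c1.O=[C:5]=[O:3]`.

The step drawn here, read from left to right, is a loss of carbon dioxide from a dioxazolone to an isocyanate (the Lossen type).

What does the reactant carry? It is a benzene ring with two substituents: an ethyl ester group and a five-membered heterocycle. One ring carbon stands between their two points of attachment. The heterocycle holds C1, N4, O3, C5 and O8, in that order around the ring, and O8 closes it back onto C1.

What sits at each of these atoms? C9 is the benzene carbon that bears the heterocycle, and its two ring neighbours each carry a hydrogen. C1 is bonded to C9, N4 and O8. N4 links C1 to O3. C5 is bonded to O3 and O8 and also carries a carbonyl oxygen outside the ring. The reacting atoms carry no other substituent.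

Which bonds break? Three of them: C9-C1 breaks, N4-O3 breaks and C5-O8 breaks. The heterocycle is opened at two places, and it is also cut from the benzene ring.

Which bond forms? One: C9-N4 forms, so the benzene carbon that was attached to C1 is now attached to the nitrogen. In the same step, C1-O8 rises to a double bond and O3-C5 rises to a double bond.

What is new in the products? There are two molecules. C9 now bears an isocyanate group, N4, C1 and O8 in a chain, and the ethyl ester group is drawn the same as in the reactant. C5 now bears two oxygens, O3 and its carbonyl oxygen, as carbon dioxide.

In this class one molecule passes through the saddle point; level, geometries and harmonic frequencies: B3LYP-D3(BJ)/def2-SVP, gas phase; both barriers count from the reactant at its lowest located minimum. Added here is the change in zero-point energy, the energy that a molecule's vibrations keep even at absolute zero. This reaction's barrier: 42.3 kcal/mol in electronic energy, 39.0 kcal/mol with zero-point energy; the correction is -3.3 kcal/mol. In the 233 reactions counted for this class the median correction is -3.2 kcal/mol, four in five from -3.3 kcal/mol to -3.0 kcal/mol. A margin of 0.2 kcal/mol around the electronic barrier less 3.2 kcal/mol took in at least four in five of these reactions: keep it for a further reaction. 42.3 kcal/mol less 3.2 kcal/mol leaves 39.1 kcal/mol; computed: 39.0 kcal/mol; the gap, 0.1 kcal/mol, lies inside the margin.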